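The reactant side holds two molecules: a primary amide whose carbonyl carbon carries an isopropyl group, and formaldehyde. The labelled reaction is `C[CH:2](C)[C:3](=O)[NH2:9].[O:4]=[CH2:1]>>C[CH:2](C)[CH2:1][OH:4].O=[C:3]=[NH:9]`. As drawn, C2-C1 and O4-H9 form, while C2-C3 and H9-N9 break; the products are a primary alcohol and an isocyanic acid molecule. In the calculation, each end of the path is one complex in which the molecules lie side by side.

The IAO charges on the named atoms, at B3LYP-D3(BJ)/def2-SVP, in e, each at the reactant end of the path, at the transition state and at the product end: C2 -0.13, -0.18, -0.09; C3 0.43, 0.45, 0.53; N9 -0.49, -0.52, -0.48; H9 0.27, 0.31, 0.33; O4 -0.34, -0.44, -0.55; C1 0.15, 0.07, -0.02. O4 is the carbonyl oxygen of formaldehyde, joined to the methylene carbon on the reactant side and bearing the hydroxyl hydrogen on the product side; the largest shift toward negative charge among the named atoms on the way to the transition state is O4's: 0.10 e.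

The Wiberg bond orders (IAO basis, at B3LYP-D3(BJ)/def2-SVP) of the bonds that change, again at the reactant end of the path, the transition state and the product end: C2-C1 0.00, 0.42, 0.98; O4-H9 0.04, 0.48, 0.82; C2-C3 0.93, 0.36, 0.00; H9-N9 0.87, 0.39, 0.06; N9-C3 1.24, 1.56, 1.94; C1-O4 1.97, 1.38, 0.99. C2-C3 joins the methine carbon of the isopropyl group to the amide carbonyl carbon, and C2-C1 joins that same methine carbon to the formaldehyde carbon; of the bonds that form or break, C2-C3, which breaks, has come furthest at the transition state, 61% of its change in bond order, and C2-C1, which forms, least, 43%. The synchronicity at the transition state is 0.93: it is counted only over the bonds that form or break (C2-C1, O4-H9, C2-C3 and H9-N9), not over those that only change their order, and 1 would mean that all of them have gone through the same share of their change in bond order. H9-N9 makes up 55% of the stretching of the four forming and breaking bonds in the transition state's imaginary mode (1049i cm-1): the largest share. Reactant end of the path, transition state, product end: in that order, the sum of the Wiberg orders of the changing bonds that end at one atom: O4 (O4-H9 and C1-O4): 2.01, 1.86, 1.81, the transition state's neither the lowest nor the highest of the three by as much as 0.10. With the reacting atoms of the amide and of formaldehyde arranged in a ring of six atoms at the transition state, the calculation gives a barrier in electronic energy above the separated molecules at ωB97M-V/def2-TZVP//B3LYP-D3(BJ)/def2-SVP in the gas phase that comes to 75.0 kcal/mol.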